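The groups on the reacting atoms can be read off the reaction as drawn: `COC(=O)C[N+:6](=[CH2:2])[O-:8].c1coc([C:1]#[N:9])n1>>COC(=O)C[N:6]1[CH2:2][N:9]=[C:1](c2ncco2)[O:8]1`. The step drawn here, read from left to right, is a 1,3-dipolar cycloaddition of a nitrone to a nitrile. The nitrone `[CH2:2]=[N+:6]([O-:8])CC(=O)OC` holds its three reacting atoms in a row: the methylene carbon C2, the nitrogen N6 and the oxygen O8. C2 bears two hydrogens and no other group. N6 is double-bonded to C2, singly bonded to O8, and carries the formal positive charge, while O8 carries the formal negative charge and has no further substituent. The third substituent on N6 is a methylene group that links it to a methyl ester, so the ester carbonyl carbon stands two bonds from N6. The nitrile `[N:9]#[C:1]c1ncco1` brings C1 and N9, joined by a triple bond. N9 is the terminal atom and bears no substituent. C1 is bonded to a five-membered oxazole ring, at the ring carbon that lies between the ring oxygen and the ring nitrogen. Two bonds form between the two molecules: C2-N9 joins the methylene carbon of the nitrone to the nitrile nitrogen, and O8-C1 joins the nitrone oxygen to the nitrile carbon. C2-N6 drops to a single bond, and N9-C1 drops to a double bond. The product `COC(=O)C[N:6]1[CH2:2][N:9]=[C:1](c2ncco2)[O:8]1` holds a new five-membered ring, closed by these two bonds, and carries no formal charges. The oxazole ring stands on C1 outside the new ring, and the ester group stands outside it through its methylene link to N6. Counted from the separated molecules: electronic energies, gas phase, geometries from B3LYP-D3(BJ)/def2-SVP throughout. 12.8 kcal/mol at B3LYP/def2-SVP, 4.5 kcal/mol at B3LYP-D3(BJ)/def2-SVP: this step's barrier moves by -8.3 kcal/mol between the two. The 49 steps of its class computed alike show -6.4 kcal/mol in the median for that change, eight of ten between -7.1 kcal/mol and -5.6 kcal/mol: this step lies under the lower end of that span. A next step of this class computed alike: its barrier at B3LYP/def2-SVP plus the class's median, give or take 0.8 kcal/mol, is what to expect at B3LYP-D3(BJ)/def2-SVP: it held in eight of ten or more of these steps. For this step the sum did not come within the allowance: 6.4 kcal/mol, 1.9 kcal/mol from its barrier at B3LYP-D3(BJ)/def2-SVP; without the median added the miss is 8.3 kcal/mol; this step is one of the 49 steps counted.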